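Look at the groups around the reacting atoms in `C([N:4]1CCN(C(c2ccc(cc2)F)c2ccc(F)cc2)CC1)C1=COc2cc(ccc2O1)O.[CH3:1][Br:6]>>C([N+:4]1(CCN(CC1)C(c1ccc(cc1)F)c1ccc(F)cc1)[CH3:1])C1Oc2ccc(cc2OC=1)O.[Br-:6]`. N4 is a ring nitrogen with three carbon neighbours: two ring methylene carbons and an outer methylene that joins it to the carbon-carbon double bond of the oxygen-bearing ring. The second ring nitrogen carries a carbon with two fluorophenyl rings, and a hydroxyl group sits on the fused benzene ring. C1 is a methyl carbon bearing three hydrogens and Br6. What has to change? N4-C1 forms and C1-Br6 breaks. On the right you see N4 with a positive formal charge and Br6 as a lone bromide ion.

The drawing shows a displacement of halide from an alkyl halide by a tertiary amine.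

What would you expect from the structures alone? The forecaster reasoned that only the attraction inside the developing ion pair would stabilise the growing charge separation. It reasoned that this would push the barrier up. The forecaster judged that the trialkyl nitrogen would be a good donor. The forecaster argued that bringing two species together should cost free energy on top of the electronic barrier. The forecaster pictured the bromide as substantially departed at the saddle point. It reasoned that substantial N4-C1 bond formation would be needed there to offset the charge separation.

Now set the calculated structures side by side. In the bromomethane you have C1-Br6 at 1.94 Å at the path's start, and in the product you have N4-C1 at 1.50 Å at the product end of the path. What lies between them? The saddle point shows 1.95 Å for N4-C1 and 2.48 Å for C1-Br6 in the transition state. At C1 you find an angle N4-C1-Br6 of 175° in the transition state. The blind forecast of 2.05 Å for N4-C1 at the saddle point was 0.10 Å too long. The guess of 2.48 Å for C1-Br6 proved right to the printed digit.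

Next come bond orders and charges. GFN2-xTB gave charges and Wiberg bond orders. How far has each bond changed at the transition state? Here you read a bond order of 0.39 for N4-C1 at the saddle point beside a bond order of 0.55 for C1-Br6. Which partner gives up charge? The substrate has given up charge at the saddle point, and the bromomethane has taken up charge at the saddle point.

So how high is this step? The energies and structures come from a neural network potential named OrbMol v2. Gas-phase free energy (298 K, 1 atm, Grimme's treatment of low modes) is meant, counted from the separate molecules, unless noted. The step faces a barrier that comes to 36.6 kcal/mol. The blind guess of 25.0 kcal/mol for the barrier proved 11.6 kcal/mol too low. One initial conformer stands behind the barrier. The potential was fitted to ωB97M-V with def2-TZVPD.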